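Two bonds have to be made and one broken in `Brc1ccc([C:5]#[CH:4])cc1.C[S:9][OH:2]>>C[S@@:9]([C:5](c1ccc(Br)cc1)=[CH2:4])=[O:2]`: C4-H2 and C5-S9 form, and O2-H2 breaks. As drawn, from left to right, this step is a syn addition of a sulfenic acid to an alkyne over five centres, giving the vinyl sulfoxide. Reading the drawing as a synthetic chemist, I start with the hydrogen. H2 sits on O2 of the sulfenic acid on the left and on C4, the terminal carbon of the alkyne, on the right. The sulfur S9 ends up on C5, the carbon that carries the bromophenyl ring. O2 stays on S9 and becomes the sulfoxide oxygen. C4-C5 is drawn triple in the alkyne and double in the product, and O2-S9 goes from single to double.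

Before I plan anything around this step, what do I want to know? How high is the barrier? When somebody hands me that barrier, which number is it: the bare electronic energy, or one of the free energies? And how far does the figure move when the method changes on the same geometries?

I want one clear starting point. The setting, unless another is named: electronic energy, ωB97M-V/def2-TZVP//B3LYP-D3(BJ)/def2-SVP, the gas phase; a barrier is measured from the separated molecules. The saddle point stands at a barrier of 12.5 kcal/mol in electronic energy above the separated molecules at ωB97M-V/def2-TZVP//B3LYP-D3(BJ)/def2-SVP in the gas phase. Now I change one thing at a time.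

The zero-point term comes in with a barrier of 10.7 kcal/mol in electronic energy with zero-point energy above the separated molecules at ωB97M-V/def2-TZVP//B3LYP-D3(BJ)/def2-SVP in the gas phase. Enthalpy brings a barrier of 10.2 kcal/mol in enthalpy above the separated molecules at ωB97M-V/def2-TZVP//B3LYP-D3(BJ)/def2-SVP in the gas phase. The free energy, the number I plan a reaction around, comes to a barrier of 22.2 kcal/mol in free energy (harmonic, 1 atm) above the separated molecules at ωB97M-V/def2-TZVP//B3LYP-D3(BJ)/def2-SVP in the gas phase. The handling of the low modes is a choice in its own right, and the Grimme treatment gives a barrier of 23.3 kcal/mol in free energy (low modes after Grimme, 1 atm) above the separated molecules at ωB97M-V/def2-TZVP//B3LYP-D3(BJ)/def2-SVP in the gas phase. The standard state of a free energy for dissolved molecules is the fixed concentration at which each molecule is taken to stand when that free energy is quoted. The reference then changes from pressure to concentration. With the harmonic treatment, the step stands at a barrier of 20.3 kcal/mol in free energy (harmonic, 1 M) above the separated molecules at ωB97M-V/def2-TZVP//B3LYP-D3(BJ)/def2-SVP in the gas phase. With the Grimme treatment, the figure is a barrier of 21.4 kcal/mol in free energy (low modes after Grimme, 1 M) above the separated molecules at ωB97M-V/def2-TZVP//B3LYP-D3(BJ)/def2-SVP in the gas phase.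

All of these belong to one saddle point and one pair of starting molecules. Next I keep the geometries and swap the method used for the energy. The barrier in electronic energy above the separated molecules in the gas phase, always with the saddle point and the minima on both sides as optimised at B3LYP-D3(BJ)/def2-SVP, comes to 6.3 kcal/mol at B3LYP-D3(BJ)/def2-SVP, 12.5 kcal/mol at M06-2X/6-31G(d), 3.8 kcal/mol at PBE0-D3(BJ)/def2-SVP and 12.5 kcal/mol at ωB97M-V/def2-TZVP. The geometries came from one method, and the next two figures are set against it. With B3LYP-D3(BJ)/def2-SVP as the reference, M06-2X/6-31G(d)//B3LYP-D3(BJ)/def2-SVP gives a barrier, counted from the separated molecules, that is 6.2 kcal/mol higher, in electronic energy in the gas phase. One more method stands against the same reference. With B3LYP-D3(BJ)/def2-SVP as the reference, PBE0-D3(BJ)/def2-SVP//B3LYP-D3(BJ)/def2-SVP gives a barrier, counted from the separated molecules, that is 2.5 kcal/mol lower, in electronic energy in the gas phase.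

Where does the step lead? The step delivers a reaction energy of -17.4 kcal/mol in electronic energy between the minima at the two ends of the path at B3LYP-D3(BJ)/def2-SVP in the gas phase. The path ends with a reaction energy of -24.4 kcal/mol in electronic energy between the minima at the two ends of the path at ωB97M-V/def2-TZVP//B3LYP-D3(BJ)/def2-SVP in the gas phase.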